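Looking at `C[C:8](/[CH:1]=[CH:3]\[CH:4]=[CH:5]/[CH3:7])=[CH:6]\F>>C/[C:8](=[CH:1]/[CH:3]=[CH:4]\[CH:5]=[CH2:7])[CH2:6]F`, how high is the barrier, and what does the transition state look like?

Let us take that patiently, beginning where a forecaster began, with the structures alone. The forecaster pictured a chain that would coil into a spiral, with a hydrogen passing from one end to the other.

Now read the drawing with me. In the reactant, C7 is a methyl carbon at one end of the seven-carbon chain C7, C5, C4, C3, C1, C8, C6. C6 stands at the other end and carries the fluorine, and C8 carries a methyl group. The double bonds of the reactant are C5-C4, C3-C1 and C8-C6. H7 is bonded to C7. In the product the former H7 is bonded to C6, and C7 is a methylene end. So H7-C7 breaks and H7-C6 forms. C7-C5, C4-C3 and C1-C8 rise to double bonds, while C5-C4, C3-C1 and C8-C6 drop to single bonds.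

As drawn, from left to right, this step is a [1,7]-sigmatropic hydrogen shift.

The forecaster then turned to the height of the barrier. It reasoned that a favourable orbital topology would keep the barrier down. The forecaster also reasoned that the coiling and a partial loss of conjugation at the saddle point would still cost energy. For the shape of the transition state, the forecaster argued that both sides would keep their conjugation. The step should then be close to thermoneutral and a bit uphill. The transition state should be central, with the hydrogen shared roughly evenly between its two carbons. The forecaster reasoned that the fluorine on C6 would make the transfer slightly more asymmetric without greatly changing the barrier. The forecaster expected the breaking bond to C7 to be slightly shorter than the forming bond to C6 because of that slight climb, but this reasoning is mistaken: by Hammond's postulate, a climb favours a later transition state, with the breaking bond the longer of the two.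

Now we can go to the calculation and take your questions in turn. Energies are given in electronic energy at ωB97M-V/def2-TZVP//B3LYP-D3(BJ)/def2-SVP in the gas phase, unless something else is named, and a barrier is counted from the reactant at its lowest located minimum.

How high is the climb? The calculation arrives at a barrier in electronic energy above the reactant at its lowest located minimum at ωB97M-V/def2-TZVP//B3LYP-D3(BJ)/def2-SVP in the gas phase that comes to 28.8 kcal/mol. The blind forecast of 22.0 kcal/mol for the barrier in electronic energy above the reactant at its lowest located minimum at ωB97M-V/def2-TZVP//B3LYP-D3(BJ)/def2-SVP in the gas phase lies 6.8 kcal/mol under the calculated value. Between the two ends of the step stands a 0.5 kcal/mol reaction energy in electronic energy between the separate, relaxed molecules of the two sides at ωB97M-V/def2-TZVP//B3LYP-D3(BJ)/def2-SVP in the gas phase.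

Next comes the saddle point itself, which has a single imaginary frequency of 1458i cm-1. Follow H7 along the path. The bond it leaves starts with an H7-C7 distance of 1.11 Å at the reactant end of the path. The optimised saddle point has an H7-C7 distance of 1.37 Å at the transition state. The forecast of 1.40 Å for H7-C7 is 0.03 Å longer than the calculated value and counts as a hit.

Turn now to the carbon that receives H7. Its bond appears in the same structure with an H7-C6 distance of 1.37 Å. The forecast of 1.45 Å for H7-C6 is 0.08 Å longer than the calculated value and counts as a hit. The path ends with an H7-C6 distance of 1.11 Å at the product end of the path.

In the imaginary mode, the motion divides between these two bonds: of the stretching of the two forming and breaking bonds in the imaginary mode, H7-C6 makes up 51%, and of the stretching of the two forming and breaking bonds in the imaginary mode, H7-C7 makes up 49%.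

Your second question needs a measure of how far each bond has travelled. Bond orders are Wiberg bond orders in the IAO basis and charges are IAO charges, at B3LYP-D3(BJ)/def2-SVP. Around the hydrogen, the saddle point has an H7-C7 bond order of 0.45 at the transition state and an H7-C6 bond order of 0.45. Along the chain come a C5-C4 bond order of 1.45, a C3-C1 bond order of 1.42 and a C8-C6 bond order of 1.29. The other three chain bonds show a C7-C5 bond order of 1.37, a C4-C3 bond order of 1.42 and a C1-C8 bond order of 1.42.

Now measure the progress of the two bonds to H7. H7-C7 has covered 52% of the way to its product bond order, and H7-C6 has covered 49% of the way to its product bond order. The two forming and breaking bonds have made 51% of their change in bond order on average. Along the path the bonds change in one stage.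

As for where the saddle point lies along the path, the blind forecast that the transition state would be central holds: the transition state is central.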